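`CC[C:3]#[C:4]CC.Cl[B:2](Cl)[Cl:9]`

Start with the bonds you have to make and break, C3-B2, C4-Cl9 and B2-Cl9, in this reaction: `CC[C:3]#[C:4]CC.Cl[B:2](Cl)[Cl:9]>>CC/[C:3](=[C:4](\CC)[Cl:9])[B:2](Cl)Cl`. The step drawn here, read from left to right, is a haloboration of an alkyne, boron and the halogen adding to one side over four centres. What stands on the left? You have two molecules there. One is a symmetric alkyne, `CC[C:3]#[C:4]CC`, whose triple bond joins C3 and C4, each of these two carbons bearing one ethyl group. The other is boron trichloride, `Cl[B:2](Cl)[Cl:9]`, with B2 bonded to three chlorine atoms, and Cl9 is one of those three. And on the right? You have one molecule, `CC/[C:4]([Cl:9])=[C:3](\CC)[B:2](Cl)Cl`, an alkenyl dichloroborane that also carries a chlorine on its double bond. Which bonds are new there? There are two: C3-B2 and C4-Cl9. Which bond is gone? There is one: B2-Cl9. Cl9 passes from B2 to C4. C3-C4, drawn triple on the left, is drawn double on the right. What do you find at the reacting atoms now? C3 bears B2 and an ethyl group, C4 bears Cl9 and an ethyl group, and B2 carries two chlorine atoms beside C3. Now look at the stereo marks in the drawing: the two ethyl groups stand cis across C3-C4, and B2 and Cl9 stand cis on the other side. By reaction energy is meant the difference between the separate, relaxed molecules of the two sides; the comparison is of electronic energies in the gas phase; both levels are run on one set of geometries, from B3LYP-D3(BJ)/def2-SVP. From B3LYP-D3(BJ)/def2-SVP to B3LYP-D3(BJ)/def2-TZVP this step's reaction energy goes from -17.3 kcal/mol to -14.0 kcal/mol: a shift of +3.3 kcal/mol. For this class (62 counted steps), shifts run from +2.4 kcal/mol to +4.0 kcal/mol in eight cases of ten, with a median of +3.1 kcal/mol; this step is among those counted and lies inside that span. As to a further step of the class, add 3.1 kcal/mol to its reaction energy at B3LYP-D3(BJ)/def2-SVP to estimate the one at B3LYP-D3(BJ)/def2-TZVP, with a margin of 0.9 kcal/mol, that span's farthest reach from its median; such a margin covers the move from one level to the other and says nothing of the error left at the second. On this step: -17.3 kcal/mol plus 3.1 kcal/mol gives -14.2 kcal/mol, against -14.0 kcal/mol at B3LYP-D3(BJ)/def2-TZVP, a gap of 0.2 kcal/mol, inside the margin.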